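The case taken up at this point pairs `C[C@@]1(O)C[N:8]2C[C@@H:7]12>>C[C@@]1(O)C[NH+:8]2C[C-:7]12` with `N/[C:1](O)=[C:10](/N)[CH2:5][C:4](=O)O>>N[C:1](O)([C:4](=O)O)[C:10](N)=[CH2:5]`. Do the barriers of the hydrogen shift from carbon to nitrogen in the bicyclic amino alcohol and of the carboxyl shift in the open-chain acid lie near each other, in electronic energy and also in free energy?

The drawings give connectivity, formal charges and stereo marks, and the account that follows keeps to these.

The reactant of the first reaction, `C[C@@]1(O)C[N:8]2C[C@@H:7]12`, is a bicyclic amine with five carbon atoms, one nitrogen and one oxygen. A four-membered azetidine ring and a three-membered aziridine ring are fused along one shared bond, with the nitrogen at one end of it and a carbon at the other. These two bridgehead atoms are N8 and C7. N8 is a tertiary amine nitrogen: its three bonds go to C7 and to two methylene groups, one in each ring. C7 carries the single hydrogen H7, and its remaining bonds go to N8, to the methylene carbon of the aziridine ring and to the quaternary carbon of the azetidine ring. That quaternary carbon bears a methyl group and a hydroxyl group and is a stereocentre; C7 is a stereocentre too. Two bonds change. C7-H7 breaks and N8-H7 forms. The hydrogen passes between two atoms that are themselves joined by a bond. The ring skeleton, the methyl group and the hydroxyl group are drawn alike on both sides. In the product `C[C@@]1(O)C[NH+:8]2C[C-:7]12` N8 has four bonds and a formal positive charge, C7 has three bonds and a formal negative charge, and the two charged atoms are neighbours. New in the product is a nitrogen-hydrogen bond on an ammonium centre, and C7 is drawn there without a stereo mark.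

The reactant of the second reaction, `N/[C:1](O)=[C:10](/N)[CH2:5][C:4](=O)O`, is an open chain. C1 and C10 are joined by a double bond. C1 bears an amino group and a hydroxyl group; C10 bears a second amino group and the methylene carbon C5. C5 in turn carries C4, the carbon of a carboxylic acid group. C5-C4 breaks and C4-C1 forms: the carboxyl group leaves the methylene carbon and arrives, intact, at the other end of the three-carbon unit. C1-C10 drops to a single bond and C5-C10 rises to a double bond. In the product `N[C:1](O)([C:4](=O)O)[C:10](N)=[CH2:5]` C1 is a saturated carbon with four different substituents: the amino group, the hydroxyl group, the carboxyl group and C10. C5 has become the terminal methylene end of a double bond. At the transition state the reacting atoms C1, C10, C5 and C4 form a ring of four atoms. Every hydrogen stays on the atom that holds it in the reactant: two on each amino nitrogen, two on C5, one on the hydroxyl oxygen and one on the acid oxygen.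

Read off the drawings, the two reactions share several features. Each is a rearrangement within one molecule, each makes one bond and gives up one, and in each something moves to a new atom while the composition stays. They part in many respects. The first reaction has a bicyclic skeleton, moves a single hydrogen atom between bonded neighbours, and ends with formal charges; the second is acyclic, moves a whole carboxyl group across a three-carbon unit, shifts a double bond, and ends neutral. The heteroatoms differ too: one nitrogen and one oxygen against two nitrogens and three oxygens. On the point of what moves, one or more of the bonds that form or break in the first reaction end at a hydrogen atom, in the second reaction none does; both start from one molecule and end as one.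

The level is ωB97M-V/def2-TZVP on geometries from B3LYP-D3(BJ)/def2-SVP in the gas phase throughout; each barrier is counted from the minimum at the reactant end of the path. Zero-point and thermal terms come from a frequency calculation at B3LYP-D3(BJ)/def2-SVP, at 298.15 K. The barrier of the first reaction, kind by kind, in kcal/mol: 56.6 (electronic energy), 53.6 (with zero-point energy), 53.7 (enthalpy), 53.4 (free energy, harmonic, 1 atm), 53.4 (free energy, low modes after Grimme, 1 M). The second reaction's barrier in kcal/mol: electronic energy 56.2; with zero-point energy 53.7; enthalpy 53.3; free energy (harmonic, 1 atm) 54.9; free energy (low modes after Grimme, 1 M) 54.4. From 1 atm to 1 M neither free-energy barrier moves: in each reaction one species becomes one saddle point. The low modes' treatment after Grimme moves the first reaction's barrier by 0.0 and the second's by -0.5 kcal/mol in the last step, apart from the standard state.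

For the bicyclic amine, the first reaction's zero-point step, -3.0 kcal/mol, lies above the last tenth of the 624 reactions from one molecule, where a hydrogen goes from carbon to nitrogen: median -3.9, first and last tenth -4.9 and -3.1 kcal/mol. The carboxyl shift has a reference set of its own: among the 2,894 reactions from one molecule with no hydrogen among the atoms whose bonds form or break, whose changing bonds close a ring of four, the zero-point step has a median of -1.9 and its first and last tenth at -3.3 and -0.8 kcal/mol: the second reaction's, -2.5 kcal/mol, lies between these two tenths. With the hydrogen shift beside the carboxyl shift, zero-point energy shifts the first reaction's barrier by -3.0 and the second's by -2.5 kcal/mol: the two steps are about the same. Counting the bonds to hydrogen off the drawings gives nine in the bicyclic amine and eight in the open-chain acid, and above 2,500 cm-1 the first reaction has nine modes in the reactant and eight at the saddle point, the second eight and eight; in both the first count equals the number of bonds to hydrogen atoms. C7-H7 is the bond to hydrogen that breaks in the bicyclic amine, and in the calculation the modes above 2,500 cm-1 move the first reaction's barrier by -4.4 and the second's by +0.3 kcal/mol: the first reaction's part is the lower by 4.7 kcal/mol; all other modes together move the first's by +1.4 and the second's by -2.8 kcal/mol. Regarding pairs of one hydrogen shift and one shift among heavy atoms, this pair's two zero-point steps are about the same; in 79 of 100 pairs of this kind the zero-point step is the lower where a hydrogen is among the atoms whose bonds form or break. For the hydrogen shift and the carboxyl shift, finally, the two barriers lie within 1.0 kcal/mol of each other at both ends of the series, in electronic energy and in free energy (low modes after Grimme, 1 M).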